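Notes to self on this rearrangement, starting from the drawing of `CNC(=O)[C@H:4]([CH2:3][CH:6]=[CH2:5])[CH:1]=[CH2:7]`. C4 is the carbon to look at: it carries the N-methyl amide carbonyl, a vinyl group (C1 double-bonded to C7) and an allyl group (the methylene C3, then C6 double-bonded to C5). So C4 and C3 are the two saturated carbons between two terminal alkenes, and the amide sits directly on one of the reacting atoms.

What has to happen to reach `CNC(=O)/[CH:4]=[CH:1]\[CH2:7][CH2:5][CH:6]=[CH2:3]`? C5-C7 forms between the two alkene ends. C3-C4 breaks. C4-C1 rises to a double bond, which now stands next to the amide carbonyl. C6-C3 rises to a double bond and becomes the new terminal alkene. C5-C6 drops to a single bond. C1-C7 drops to a single bond. Whole thing in one line: `CNC(=O)[C@H:4]([CH2:3][CH:6]=[CH2:5])[CH:1]=[CH2:7]>>CNC(=O)/[CH:4]=[CH:1]\[CH2:7][CH2:5][CH:6]=[CH2:3]`.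

At the saddle point the reacting atoms C1, C7, C5, C6, C3 and C4 form a ring of six atoms, and its shape is a chair, with the amide carbonyl s-cis to the forming C4-C1 double bond. That saddle point and the minima on both sides were optimised at B3LYP-D3(BJ)/def2-SVP in the gas phase; the other levels are single points on those structures.

Questions to keep in mind: how high is the barrier at the geometry's own level? What does each other level give for it, and for the reaction energy?

Convention for everything below: energies are given in electronic energy at B3LYP-D3(BJ)/def2-SVP in the gas phase, unless something else is named, and a barrier is counted from the reactant at its lowest located minimum.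

For the geometry's own level, the optimised structures yield a barrier in electronic energy above the reactant at its lowest located minimum at B3LYP-D3(BJ)/def2-SVP in the gas phase that comes to 30.2 kcal/mol. Across the step there is a -1.9 kcal/mol reaction energy in electronic energy between the separate, relaxed molecules of the two sides at B3LYP-D3(BJ)/def2-SVP in the gas phase.

Next level, same basis set by its name. The single points give a barrier in electronic energy above the reactant at its lowest located minimum at B3LYP/def2-SVP//B3LYP-D3(BJ)/def2-SVP in the gas phase that comes to 33.1 kcal/mol. As a shift, set against B3LYP-D3(BJ)/def2-SVP, B3LYP/def2-SVP//B3LYP-D3(BJ)/def2-SVP raises the barrier, counted from the reactant at its lowest located minimum, by 2.9 kcal/mol, both in electronic energy in the gas phase. The two sides are separated by a -2.8 kcal/mol reaction energy in electronic energy between the separate, relaxed molecules of the two sides at B3LYP/def2-SVP//B3LYP-D3(BJ)/def2-SVP in the gas phase.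

Then the remaining level. Here the calculation finds a barrier in electronic energy above the reactant at its lowest located minimum at ωB97X-D/6-311+G(d,p)//B3LYP-D3(BJ)/def2-SVP in the gas phase that comes to 37.5 kcal/mol. For the two sides it comes out as a -0.6 kcal/mol reaction energy in electronic energy between the separate, relaxed molecules of the two sides at ωB97X-D/6-311+G(d,p)//B3LYP-D3(BJ)/def2-SVP in the gas phase. As for the shift, set against B3LYP-D3(BJ)/def2-SVP, ωB97X-D/6-311+G(d,p)//B3LYP-D3(BJ)/def2-SVP raises the barrier, counted from the reactant at its lowest located minimum, by 7.3 kcal/mol, both in electronic energy in the gas phase.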